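Which bonds change in the step `Brc1ccc([C:3]([CH:8]=[CH2:5])=[N+:4]=[N-:1])cc1>>Brc1ccc([C:3]2=[CH:8][CH2:5][N:1]=[N:4]2)cc1`, and how high is its barrier?

C3 holds three groups as drawn: a para-bromophenyl group, the vinyl group through C8, and the diazo group through a double bond to N4. C8 bears one hydrogen and a double bond to C5, the methylene end of the vinyl group. N4 bears a formal positive charge and a double bond to the terminal nitrogen N1, which bears a formal negative charge. The bromine stands para to the ring carbon that holds C3, and the six-membered carbon ring of the bromophenyl group is drawn unchanged on both sides.

From C5 through C8, C3 and N4 to N1 runs a chain of five atoms, with the methylene carbon at one end and the terminal nitrogen at the other. In the product these two ends are bonded, so C3, C8, C5, N1 and N4 make up a five-membered ring. C5-N1 is the one new bond. C5-C8 and C3-N4 drop to single bonds, and C8-C3 rises to a double bond. C5 is then a methylene group between C8 and N1, and C8 keeps its one hydrogen. N4-N1 is a double bond in both drawings, and the formal charges of the reactant are absent from the product. Nothing enters and nothing leaves: one molecule turns into its isomer, and no hydrogen changes its atom.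

The height of the barrier on this path takes a calculation. Each number in a solvent rests on single points at the gas-phase geometries, in electronic energy at B3LYP-D3(BJ)/def2-SVP, and is set against the gas phase; the barrier is counted from the minimum at the reactant end of the path; up to 0.5 kcal/mol counts as about the same. For this step the calculation gives a barrier of 23.7 kcal/mol in the gas phase. The two ends of the path are the diazo compound `[CH2:5]=[CH:8][C:3](=[N+:4]=[N-:1])c1ccc(Br)cc1` and the cyclic product `Brc1ccc([C:3]2=[CH:8][CH2:5][N:1]=[N:4]2)cc1`. With the conductor-like model, acetonitrile lowers the barrier by 0.4 kcal/mol; toluene lowers it by 0.2 kcal/mol: both count as about the same as in the gas phase. With SMD, acetonitrile lowers the barrier by 1.0 kcal/mol; toluene lowers it by 0.7 kcal/mol. The two continuum models part most for acetonitrile: SMD gives a barrier 0.6 kcal/mol lower than the conductor-like model. The charges are IAO charges. The labelled atoms are C3, C8 and C5 of the carbon chain and N4 and N1 of the diazo group: C5-N1 forms, C5-C8 and C3-N4 drop to single bonds, C8-C3 rises to a double bond, and N4-N1 is drawn as a double bond on both sides. At the transition state the labelled atoms bear 0.26 e less charge, signs aside, than at the reactant end of the path. In every 100 steps computed alike whose labelled atoms bear over 0.10 e less charge, signs aside, at the transition state, acetonitrile in the conductor-like model lowers the barrier in 30, raises it in 35 and leaves it about the same in 35: this step belongs to the 35 with about the same barrier; in SMD acetonitrile lowers this step's barrier.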